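I start with the drawing: `CCOC(=O)c1cccc([C:6]2=[CH:3][C:2](=[O:8])[C:9](=[O:5])[O:1]2)c1>>CCOC(=O)c1cccc([C:6]([CH:3]=[C:2]=[O:8])=[O:1])c1.[C-:9]#[O+:5]`. The ring has five atoms: O1, C6, C3, C2 and C9. C9 sits between O1 and C2 and carries O5 as a carbonyl oxygen. C2 next to it carries O8 as a second carbonyl oxygen. C6 carries the aryl ring, and that ring has an ethyl ester in the meta position. C3 carries one hydrogen and is double-bonded to C6.

Two bonds must break: O1-C9 and C9-C2. C9 leaves with O5 as carbon monoxide. O1-C6 rises to a double bond. C2-C3 gains double-bond character. C3-C6 drops to a single bond. I have the bookkeeping now.

The step drawn here, read from left to right, is a loss of carbon monoxide from a furan-2,3-dione to an alpha-oxoketene.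

Next I take the forecaster's view of the climb. The forecaster reasoned that the ring was already set up for this loss. The forecaster argued that the electron-poor conjugated pi system could reorganise smoothly as the two ring bonds to C9 lengthen. The aryl group with its ester should shift the barrier only marginally. The forecaster inferred the height of the barrier from the moderate heat that such losses should need. For the balance of the step, the forecaster reasoned that two single bonds would be traded for the triple bond of carbon monoxide and a cumulated ketene. That trade should leave the electronic energy modestly uphill.

Now I need numbers. Unless something else is named, an energy here is an electronic energy at ωB97M-V/def2-TZVP on geometries from B3LYP-D3(BJ)/def2-SVP in the gas phase, and a barrier is counted from the reactant at its lowest located minimum.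

I keep the geometries and change only the method. In the calculation, the barrier in electronic energy above the reactant at its lowest located minimum in the gas phase, always with the saddle point and the minima on both sides as optimised at B3LYP-D3(BJ)/def2-SVP, comes to 27.9 kcal/mol at B3LYP-D3(BJ)/def2-SVP, 29.0 kcal/mol at M06-2X/def2-TZVP, 29.8 kcal/mol at ωB97X-D/def2-TZVP and 27.8 kcal/mol at ωB97M-V/def2-TZVP.

On the climb itself, the blind forecast of 31.0 kcal/mol for the barrier in electronic energy above the reactant at its lowest located minimum at ωB97M-V/def2-TZVP//B3LYP-D3(BJ)/def2-SVP in the gas phase came out 3.2 kcal/mol too high.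

I take the shifts one at a time. Going from B3LYP-D3(BJ)/def2-SVP to M06-2X/def2-TZVP//B3LYP-D3(BJ)/def2-SVP, in electronic energy in the gas phase, raises the barrier, counted from the reactant at its lowest located minimum, by 1.1 kcal/mol. Going from B3LYP-D3(BJ)/def2-SVP to ωB97X-D/def2-TZVP//B3LYP-D3(BJ)/def2-SVP, in electronic energy in the gas phase, raises the barrier, counted from the reactant at its lowest located minimum, by 1.9 kcal/mol.

Where does the step lead? The calculation returns a reaction energy of 11.8 kcal/mol in electronic energy between the minima at the two ends of the path at ωB97M-V/def2-TZVP//B3LYP-D3(BJ)/def2-SVP in the gas phase. I also read a reaction energy of 18.4 kcal/mol in electronic energy between the minima at the two ends of the path at B3LYP-D3(BJ)/def2-SVP in the gas phase. I finish on a reaction energy of 13.7 kcal/mol in electronic energy between the separate, relaxed molecules of the two sides at ωB97M-V/def2-TZVP//B3LYP-D3(BJ)/def2-SVP in the gas phase. The blind forecast of 7.0 kcal/mol for the reaction energy in electronic energy between the separate, relaxed molecules of the two sides at ωB97M-V/def2-TZVP//B3LYP-D3(BJ)/def2-SVP in the gas phase came out 6.7 kcal/mol too low.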